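Which bonds have to be made and broken in `C[CH:6]=[CH2:8].N[CH2:4][CH2:3]O>>C[CH2:6][CH3:8].N/[CH:4]=[CH:3]/O`, and how high is the barrier of this step?

Two bonds have to be made, C6-H4 and C8-H3, and two have to be broken, H4-C4 and H3-C3. The class of this step gathers steps that start from two molecules, drawn from a public data set and recomputed at one level, in each of which, as here, two carbon-hydrogen bonds form, two carbon-hydrogen bonds break, a carbon-carbon single bond becomes a double bond and a carbon-carbon double bond becomes a single bond. The class takes in which changing bonds share an atom and leaves out all else in a structure; in size the members go up to 10 non-hydrogen atoms.

Let us take the two molecules in turn. Propene carries the double bond between C6 and C8. C6 bears a methyl group and one hydrogen, and C8 is a methylene end with two hydrogens. The other molecule is an amino alcohol with a single bond between C4 and C3. C4 bears the amino group, H4 and one further hydrogen; C3 bears the hydroxyl group, H3 and one further hydrogen. Each carbon of the double bond receives one hydrogen from a different carbon of the amino alcohol: C6 receives H4 from C4, and C8 receives H3 from C3. At the saddle point these reacting atoms form a ring of six atoms. C6-C8 drops to a single bond, and C3-C4 rises to a double bond. The products are propane and an alkene in which C4 bears the amino group and one hydrogen, C3 bears the hydroxyl group and one hydrogen, and the two groups are drawn trans across the new double bond.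

B3LYP-D3(BJ)/def2-SVP for energies, geometries and harmonic frequencies alike, ideal gases at 298.15 K and 1 atm each; in this class two molecules meet at the saddle point, and barriers count from the separated molecules. A free energy of activation holds more than the electronic barrier: the changes in zero-point energy and thermal enthalpy, and the entropy change times minus the temperature. In electronic energy the barrier is 45.3 kcal/mol, in free energy 53.0 kcal/mol: this step's correction comes to +7.7 kcal/mol. Two molecules become one unit at the saddle point, so free motion turns into vibration: the entropy term alone comes to +12.1 kcal/mol. Counted over 74 of the class's steps, the correction has a median of +8.1 kcal/mol; the middle four fifths reach from +7.2 kcal/mol to +9.0 kcal/mol; the step told here lies inside that range. On a further step of the class add 8.1 kcal/mol to the electronic barrier and keep a margin of 0.9 kcal/mol: that held in at least four of five counted steps. Applied here the rule yields 53.4 kcal/mol, the calculation 53.0 kcal/mol; that leaves 0.4 kcal/mol, which is inside the margin. With the geometries unchanged, a better level, ωB97M-V/def2-TZVP, gives this step an electronic barrier of 55.1 kcal/mol.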